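`CO[B:7](OC)[CH2:9]/[CH:4]=[CH:1]/c1cccc(C#N)c1`

B7-C1 forms and B7-C9 breaks in this reaction: `CO[B:7](OC)[CH2:9]/[CH:4]=[CH:1]/c1cccc(C#N)c1>>CO[B:7](OC)[C@@H:1](c1cccc(C#N)c1)[CH:4]=[CH2:9]`. As drawn, from left to right, this step is a 1,3-borotropic shift of an allylboron compound.

Start with the reactant. What is attached to boron? You can read three neighbours on B7: two methoxy oxygens and the methylene carbon C9. From C9 the chain runs on to C4, and C4 is joined to C1 by a double bond, drawn trans. So C9, C4 and C1 make up a three-carbon allyl unit, with boron on one end.

What sits on the other end? C1 carries one hydrogen and a benzene ring, and that ring has a cyano group meta to the point of attachment. C4, in the middle, carries one hydrogen, and C9 carries two.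

Now look at what the chain has to do while boron changes carbons. C9-C4 rises to a double bond, and C4-C1 drops to a single bond. Do the methoxy groups, the benzene ring or the cyano group take part in any of this? No: their bonds are the same on both sides of the arrow.

What, then, is new in the product? You now have boron on C1, which bears B7, one hydrogen, the benzene ring and C4, and is a stereocentre, drawn as one configuration. C9 has become a terminal methylene carbon, doubly bonded to C4, which gives the molecule a vinyl group.

Geometries from B3LYP-D3(BJ)/def2-SVP; on them electronic energies in the gas phase, barriers from the reactant at its lowest located minimum. This step's barrier reads 40.1 kcal/mol at B3LYP-D3(BJ)/def2-SVP and 38.2 kcal/mol at ωB97M-V/def2-TZVP, a move by -1.9 kcal/mol. Eight of ten of the 49 steps of its class computed alike show a move between -2.9 kcal/mol and -0.7 kcal/mol, with a median of -1.6 kcal/mol: this step lies inside that span. Add the class's median to a barrier at B3LYP-D3(BJ)/def2-SVP: in eight of ten or more of these steps the sum lay within 1.3 kcal/mol of the barrier at ωB97M-V/def2-TZVP; on a next step of the class allow for as much. This step's own sum, 38.5 kcal/mol, misses its barrier at ωB97M-V/def2-TZVP by 0.3 kcal/mol: within the allowance; taken as it is, the barrier at B3LYP-D3(BJ)/def2-SVP misses that at ωB97M-V/def2-TZVP by 1.9 kcal/mol; this step is itself among the 49 steps counted.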